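Both sides of the step carry the same atoms and the same bonds, and in each molecule an aromatic ring, a carbonyl group and a fully substituted nitrogen stay joined in that order throughout. The first molecule is `N#Cc1cc[c:6]([cH:7]c1)[C:4]([N:3]([CH:2]1CC1)[CH2:1]c1ccc(cc1)F)=[O:5]`, compound P, and the second is `c12c(ccc(C)c2)[nH]c(=O)c([CH2:9][N:10]([CH2:8]c2sccc2)[C:12](=[O:11])[c:14]2c(ccc[cH:13]2)C)c1`, compound Q. Each shows a turn around the carbon-nitrogen bond of a tertiary amide. The axis is C4-N3 in compound P and C12-N10 in compound Q, each joining the carbonyl carbon to the nitrogen. In compound P the carbonyl carbon C4 bears O5, N3 and the ring carbon C6; in compound Q the carbonyl carbon C12 bears O11, N10 and the ring carbon C14. The differences lie in the substituents. N3 holds C1, a methylene carrying a fluorophenyl ring, and C2, a ring carbon of a cyclopropyl group, whereas N10 holds C8, a methylene carrying a thiophene ring, and C9, a methylene carrying a methylated quinolinone. The benzene ring at C6 has a nitrile group opposite C6 and hydrogen on both neighbouring ring carbons, among them C7; the benzene ring at C14 has a methyl group on a neighbouring carbon and hydrogen on the other, C13. OrbMol v2 (a neural network potential) provided energies and coordinates. The path of each molecule runs from the start through a saddle point to the end. The scale is gas-phase electronic energy, from the first minimum. The first path requires a climb of 14.1 kcal/mol to the saddle point for compound P. One starting conformer of each molecule was followed. Counted from the start, the final form of compound P is 1.9 kcal/mol higher, which leaves a return barrier of compound P of 12.2 kcal/mol. The side of O5 of compound P is held by C1 at the start and by C2 at the end. At the transition state the torsion O5-C4-N3-C1 of compound P comes to 63°; it is about -10° at the start and about 150° at the end. At the transition state the dihedral angle O5-C4-N3-C2 of compound P comes to -67°; it is about 180° at the start and about 0° at the end. At the transition state both groups on N3 of compound P lean toward O5, one on each face of the carbonyl plane. C4-N3 of compound P goes from 1.37 Å at the start to 1.44 Å at the transition state and to 1.38 Å at the end. The total of the bond angles around N3 of compound P is 359° at the start, about 340° at the saddle point and 353° at the end. A turn about C6-C4 of compound P comes with the motion; the departure from flat about C6-C4 of compound P goes from about 55° at the start to about 5° in the transition state and to about 45° at the end. C4-C6 of compound P is 1.50 Å at all three points. OrbMol v2 imitates ωB97M-V/def2-TZVPD. Compound Q passes through the same sequence of points. Its path crosses a saddle point 19.8 kcal/mol above the start for compound Q. The end minus the start of compound Q comes to 0.1 kcal/mol, and the two count as level. At the start C8 of compound Q stands on the side of O11, and at the end C9 does. The torsion angle O11-C12-N10-C9 of compound Q goes from about 165° at the start to 74° at the transition state and to about 0° at the end. At the transition state the dihedral angle O11-C12-N10-C8 of compound Q comes to -71°; it is about 0° at the start and about -170° at the end. At the transition state both groups on N10 of compound Q lean toward O11, one on each face of the carbonyl plane. C12-N10 of compound Q reads 1.43 Å at the saddle, against 1.36 Å at the start and 1.36 Å at the end. At the transition state the total of the bond angles around N10 of compound Q comes to about 350°; it is 358° at the start and 360° at the end. A turn about C12-C14 of compound Q comes with the motion; the tilt about C12-C14, counted from flat, of compound Q moves from about 60° through about 5° at the saddle point to about 65°. At the start C12-C14 of compound Q is 1.50 Å, at the saddle point 1.49 Å, at the end 1.50 Å. A single transition state was located in each molecule, and others may exist. Set side by side, both climbs give a direct comparison. From compound P to compound Q the barrier goes up by 5.7 kcal/mol. The drawings differ at N3 and N10 in a substituent, and at the ring beside the carbonyl in a methyl group. These are different molecules, so a gap in barrier need not come from the axis alone.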